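Question: for the rearrangement `F[C:8]([O:6][CH2:9][CH:2]=[CH2:3])=[CH2:5]>>F[C:8](=[O:6])[CH2:5][CH2:3][CH:2]=[CH2:9]`, state which bonds change and how the computed barrier differs between the levels of theory applied to it.

One bond has to be made, C5-C3, which forms between the methylene end of the fluorinated alkene and the methylene end of the allyl group. One bond has to be given up, O6-C9, which breaks between the ether oxygen and the allylic carbon. The other four bonds of the reacting chain adjust in the same step. C8-O6 rises to a double bond, and C9-C2 rises to a double bond. C5-C8 drops to a single bond, and C2-C3 drops to a single bond. The reactant `[CH2:3]=[CH:2][CH2:9][O:6][C:8](=[CH2:5])F` thus turns into `[CH2:9]=[CH:2][CH2:3][CH2:5][C:8](=[O:6])F`, in which C8 carries fluorine and a doubly bonded oxygen. At the saddle point the reacting atoms form a ring of six atoms, in a boat shape.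

The saddle point and the minima on both sides were optimised at B3LYP-D3(BJ)/def2-SVP in the gas phase. Every other level is a single point on those geometries. A convention is needed ahead of any energy: unless something else is named, an energy here is an electronic energy at B3LYP-D3(BJ)/def2-SVP in the gas phase, and a barrier is counted from the reactant at its lowest located minimum.

What does another basis set with the same functional do to the barrier? What does another functional with the same basis set do?

For the change of basis set the answer is this: in electronic energy in the gas phase, the change from B3LYP-D3(BJ)/def2-SVP to B3LYP-D3(BJ)/def2-TZVP//B3LYP-D3(BJ)/def2-SVP lowers the barrier, counted from the reactant at its lowest located minimum, by 2.1 kcal/mol. For the change of functional, in electronic energy in the gas phase, the change from B3LYP-D3(BJ)/def2-SVP to ωB97M-V/def2-SVP//B3LYP-D3(BJ)/def2-SVP raises the barrier, counted from the reactant at its lowest located minimum, by 7.4 kcal/mol.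

How high, then, is the barrier itself at each of the three levels? Taken in the same order of levels, the barrier in electronic energy above the reactant at its lowest located minimum in the gas phase, always with the saddle point and the minima on both sides as optimised at B3LYP-D3(BJ)/def2-SVP, comes to 21.7 kcal/mol at B3LYP-D3(BJ)/def2-SVP, 19.5 kcal/mol at B3LYP-D3(BJ)/def2-TZVP and 29.1 kcal/mol at ωB97M-V/def2-SVP.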